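`C[C:8]1(C)[S:3][CH:1]=[CH:9][CH:4]=[C:5]1C1CCC1`

Two methyl groups sit on C8, the saturated ring carbon, which is bonded to S3 on one side and to C5 on the other. Next to it, C5 carries a cyclobutyl group and is double-bonded to C4. C1, C9 and C4 each bear one hydrogen, and C1 is double-bonded to C9. S3 carries no group of its own: its only neighbours are C1 and C8, and the ring counts six atoms, S3, C1, C9, C4, C5 and C8. The step as drawn is `C[C:8]1(C)[S:3][CH:1]=[CH:9][CH:4]=[C:5]1C1CCC1>>C[C:8](C)=[C:5](C1CCC1)/[CH:4]=[CH:9]\[CH:1]=[S:3]`.

The step drawn here, read from left to right, is a six-electron ring opening of a 2H-thiopyran, in which the bond from sulfur to the saturated ring carbon breaks, to an open-chain thiocarbonyl compound with a cis middle double bond.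

S3-C8 breaks. S3-C1, C8-C5 and C4-C9 each rise to a double bond, while C5-C4 and C9-C1 each drop to a single bond.

What would one expect from these structures alone? The forecaster reasoned that the electrons would reorganise in a single cycle. That should give one concerted stage through one transition state. The forecaster judged the thiocarbonyl group to be a weakly stabilized double bond. The open form should then lie level with the closed ring or somewhat above it. The forecaster concluded that such a driving force would place the transition state near the middle of the path. The forecaster thought the sulfur-carbon single bond long and weak, and it assumed that the cyclic topology was allowed. The forecaster expected the new double bond between C8 and C5 to help the opening. The height of the barrier was thought to come from a balance of the weak bond against the driving force.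

For the path itself, the level is B3LYP-D3(BJ)/def2-SVP in the gas phase, the energies are given in electronic energy and a barrier is counted from the minimum at the reactant end of the path, unless something else is named. Throughout, the bond orders are of Wiberg's kind, in the IAO basis and the charges are IAO charges.

S3 and C8 are the atoms to watch along the path: at 26% of the stretch of the path in which the bonds change, the electronic energy at B3LYP-D3(BJ)/def2-SVP in the gas phase is 16.7 kcal/mol above the minimum at the reactant end of the path, with S3-C8 at 2.22 Å (bond order 0.75).

Where does the transition state lie? 66% of the stretch of the path in which the bonds change lies before the transition state. The blind forecast that the transition state would be central does not hold: early or late is judged here by the bond order: the breaking bond has come 75% of its way at the transition state (early under 40%, late over 60%), which makes it late; the place on the way, in per cent of the stretch, is a second measure.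

Back at S3-C8, at 75% of the stretch of the path in which the bonds change, the electronic energy at B3LYP-D3(BJ)/def2-SVP in the gas phase is 24.5 kcal/mol above the minimum at the reactant end of the path, with S3-C8 at 2.77 Å (bond order 0.18). From the point at 75% of that stretch the energy has 4.4 kcal/mol yet to fall to the minimum at the product end of the path. The calculation gives a 20.1 kcal/mol reaction energy between the minima at the two ends of the path, in electronic energy at B3LYP-D3(BJ)/def2-SVP in the gas phase. At this level and between these minima, the open form lies further above the closed ring than the forecaster expected. The blind forecast that the path would run in one stage holds: the path runs in one stage.

How high is the barrier? The calculation offers a barrier that comes to 33.1 kcal/mol above the minimum at the reactant end of the path, in electronic energy at ωB97M-V/def2-TZVP//B3LYP-D3(BJ)/def2-SVP in the gas phase. The path itself carries a barrier that comes to 24.6 kcal/mol above the minimum at the reactant end of the path, in electronic energy at B3LYP-D3(BJ)/def2-SVP in the gas phase. The blind forecast of 26.0 kcal/mol for the barrier in electronic energy above the minimum at the reactant end of the path at B3LYP-D3(BJ)/def2-SVP in the gas phase was 1.4 kcal/mol too high, which counts as a hit.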